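The groups at the reacting atoms can be read straight off the drawing: `[Cl:8][C:2][Cl:7].FC(F)C[C:9]#[CH:4]>>FC(F)C[C:9]1=[CH:4][C@:2]1([Cl:8])[Cl:7]`. As drawn, from left to right, this step is an addition of a singlet carbene to an alkyne (a cyclopropene forms).

Start with the carbene, `[Cl:8][C:2][Cl:7]`. Its carbon, C2, carries two chlorine atoms, Cl7 and Cl8, and nothing else: no hydrogen and no carbon group. The other molecule, `[CH:4]#[C:9]CC(F)F`, is a terminal alkyne. C4 is the end carbon of the triple bond and carries one hydrogen. C9 is the inner carbon of the triple bond and carries the side chain: a methylene carbon, then a carbon with two fluorine atoms and one hydrogen. The fluorines stand three bonds from C9, and neither alkyne carbon has a halogen on it. The two ends of the triple bond therefore differ, with a hydrogen on one and a carbon chain on the other.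

Two new bonds form, C2-C4 and C2-C9, and both start from the one carbene carbon. C4-C9 drops to a double bond. Nothing leaves in this step: no bond is drawn broken, and every atom of both molecules is still present on the right of the arrow. The side chain is drawn the same on both sides.

The product, `FC(F)C[C:9]1=[CH:4][C:2]1([Cl:8])[Cl:7]`, holds a three-membered ring. In that ring C2 bears both chlorines, C4 bears its hydrogen, C9 bears the side chain, and the ring double bond joins C4 and C9.

Both barriers are electronic energies in the gas phase, counted from the complex of the two partners, on geometries from B3LYP-D3(BJ)/def2-SVP. At B3LYP-D3(BJ)/def2-SVP the saddle point lies 1.9 kcal/mol below the separated molecules and above the complex to which they first bind, 5.8 kcal/mol below them: the barriers here count from that complex. Keep basis-set superposition in mind: with a double-zeta basis, partners that sit close use each other's basis functions, so the complex and the saddle point both come out a few kcal/mol too low relative to the separated molecules. 3.9 kcal/mol at B3LYP-D3(BJ)/def2-SVP, 7.6 kcal/mol at ωB97M-V/def2-TZVP: this step's barrier moves by +3.7 kcal/mol between the two. Over 111 steps of the class, computed alike, that change has a median of +3.5 kcal/mol; its middle eight tenths run from +2.4 kcal/mol to +5.5 kcal/mol: this step lies inside that span. What to allow for on a next step of this class computed alike: 2.0 kcal/mol around the barrier at B3LYP-D3(BJ)/def2-SVP with the class's median added, as in eight of ten or more of these steps. For this step too the sum came within the allowance: 7.4 kcal/mol, 0.2 kcal/mol from its barrier at ωB97M-V/def2-TZVP; taken as it is, the barrier at B3LYP-D3(BJ)/def2-SVP misses that at ωB97M-V/def2-TZVP by 3.7 kcal/mol; this step is itself among the 111 steps counted.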